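Three bonds change in `CC[S@:6]([CH2:5][CH3:3])=[N:4]C(=O)c1c(F)c(F)c(F)c(F)c1F>>[CH2:3]=[CH2:5].CC[S:6][NH:4]C(=O)c1c(F)c(F)c(F)c(F)c1F`: H3-N4 forms, H3-C3 breaks and C5-S6 breaks. S6 carries two ethyl groups and a double bond to N4, and N4 carries a carbonyl group attached to a pentafluorophenyl ring. One ethyl group reacts: C5 is its methylene end on S6, C3 is its methyl end, and H3 is one of the hydrogens on C3. The other ethyl group stays on S6, and S6 stays joined to N4, which now holds the former H3. S6-N4 drops to a single bond, C3-C5 rises to a double bond, and these two carbons leave as ethylene.

The step drawn here, read from left to right, is a syn elimination of a sulfilimine over five centres, the nitrogen taking the beta hydrogen, giving an alkene and a sulfenamide.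

How high is the saddle point of this step, and how does the number depend on the level at which the energy is taken? The saddle point and the minima on both sides were optimised at B3LYP-D3(BJ)/def2-SVP, and every other level here is a single point on those structures. The level is B3LYP-D3(BJ)/def2-SVP in the gas phase, the energies are given in electronic energy and a barrier is counted from the reactant at its lowest located minimum, unless something else is named. The optimisation level itself places the step at a barrier of 26.3 kcal/mol in electronic energy above the reactant at its lowest located minimum at B3LYP-D3(BJ)/def2-SVP in the gas phase. A single point on the same structures with the next level brings a barrier of 36.6 kcal/mol in electronic energy above the reactant at its lowest located minimum at M06-2X/def2-TZVP//B3LYP-D3(BJ)/def2-SVP in the gas phase. The remaining level, also a single point, brings a barrier of 36.3 kcal/mol in electronic energy above the reactant at its lowest located minimum at ωB97X-D/def2-TZVP//B3LYP-D3(BJ)/def2-SVP in the gas phase.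

What separates the two sides of the step once ethylene and the sulfenamide have parted? The optimisation level assigns the change a reaction energy that comes to -0.3 kcal/mol in electronic energy between the separate, relaxed molecules of the two sides at B3LYP-D3(BJ)/def2-SVP in the gas phase. The single point that came next assigns it a reaction energy that comes to 4.2 kcal/mol in electronic energy between the separate, relaxed molecules of the two sides at M06-2X/def2-TZVP//B3LYP-D3(BJ)/def2-SVP in the gas phase. The remaining single point assigns it a reaction energy that comes to 4.7 kcal/mol in electronic energy between the separate, relaxed molecules of the two sides at ωB97X-D/def2-TZVP//B3LYP-D3(BJ)/def2-SVP in the gas phase.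

How wide is the step in the barrier between the optimisation level and each single-point level? For the first pair of levels, from B3LYP-D3(BJ)/def2-SVP to M06-2X/def2-TZVP//B3LYP-D3(BJ)/def2-SVP the barrier, counted from the reactant at its lowest located minimum, rises by 10.3 kcal/mol; both barriers are in electronic energy in the gas phase. For the second pair, from B3LYP-D3(BJ)/def2-SVP to ωB97X-D/def2-TZVP//B3LYP-D3(BJ)/def2-SVP the barrier, counted from the reactant at its lowest located minimum, rises by 10.0 kcal/mol; both barriers are in electronic energy in the gas phase.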